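`C[O:2][C:1]Cl.Fc1c(F)c(F)c([SiH3:9])c(F)c1F`

I start with the drawing. C1 carries a chlorine and the oxygen O2, and O2 carries a methyl group. Nothing else is bonded to C1. Si9 carries a pentafluorophenyl ring, two hydrogens and H9. The ring holds five fluorines and six carbons. I write the step down: `C[O:2][C:1]Cl.Fc1c(F)c(F)c([SiH3:9])c(F)c1F>>C[O:2][C@@H:1](Cl)[SiH2:9]c1c(F)c(F)c(F)c(F)c1F`.

As drawn, from left to right, this step is an insertion of a singlet carbene into the Si-H bond of a hydrosilane.

I list what must change. C1-Si9 forms. C1-H9 forms. Si9-H9 breaks. C1 is the carbon in both new bonds. H9 starts on Si9 and ends on C1. C1 has two neighbours on the left of the arrow and four on the right. Si9 has four neighbours on both sides of the arrow: H9 is replaced by C1. The chlorine and O2 stay on C1 in the drawn product. The methyl group stays on O2. The ring stays on Si9, and Si9 keeps its two other hydrogens. Two new bonds, one broken bond, one moving hydrogen. Three matters are open for me: where the transition state lies, how high the barrier stands, and how the bonds time their change. I take these in turn along the path.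

I fix my terms now. Here the level is B3LYP-D3(BJ)/def2-SVP in the gas phase, energies are told in electronic energy and a barrier is measured from the complex of the two partners, save where something else is named. For the bonds, the bond orders are of Wiberg's kind, in the IAO basis.

I follow the path from the reactant end and watch C1, Si9 and H9. For these three atoms, 23% of the way along the stretch of the path in which the bonds change, the electronic energy at B3LYP-D3(BJ)/def2-SVP in the gas phase lies 5.8 kcal/mol above the complex of the two partners; C1-Si9 measures 2.54 Å (bond order 0.18), C1-H9 measures 2.36 Å (0.05), Si9-H9 measures 1.49 Å (0.90).

Where does the transition state lie? The transition state comes at 72% of the stretch of the path in which the bonds change.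

At that saddle point I look at Si9-H9 and at both new bonds, C1-Si9 and C1-H9. 72% of the way along the stretch of the path in which the bonds change, the electronic energy at B3LYP-D3(BJ)/def2-SVP in the gas phase lies 12.4 kcal/mol above the complex of the two partners; C1-Si9 measures 2.03 Å (bond order 0.56), C1-H9 measures 1.75 Å (0.34), Si9-H9 measures 1.60 Å (0.55).

The path runs in one stage.

How high is the barrier? The calculation gives a barrier of 12.4 kcal/mol above the complex of the two partners, in electronic energy at B3LYP-D3(BJ)/def2-SVP in the gas phase. Beside it stands a barrier of 12.5 kcal/mol above the complex of the two partners, in electronic energy at ωB97M-V/def2-TZVP//B3LYP-D3(BJ)/def2-SVP in the gas phase.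

From the point at 72% of the stretch of the path in which the bonds change, the energy has 67.5 kcal/mol yet to fall to the minimum at the product end of the path. The step has a reaction energy of -55.1 kcal/mol between the minima at the two ends of the path, in electronic energy at B3LYP-D3(BJ)/def2-SVP in the gas phase.

Do the bonds change together or one after the other? Along the path C1-Si9 changes before C1-H9.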